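A: The forecaster saw the two drawn structures, the list of bonds that change, the level and the medium. It saw no number of the calculation. The step is `[H]/N=[CH:7]/[C:9](O)=[C:6](/N)O>>N=[C:7]=[C:9](O)[CH:6](N)O`.

B: Read it off for me.

A: In the reactant H7 sits on the imine carbon C7. C7 is bonded to C9, which bears a hydroxyl group. C9 is doubly bonded to C6, which bears an amino group and a hydroxyl group. In the product the former H7 sits on C6. So C7-H7 breaks and C6-H7 forms. The reacting atoms H7, C7, C9 and C6 make a ring of four atoms at the transition state.

B: How did the forecaster get from that to a barrier?

A: The forecaster reasoned that the hydrogen would have to bridge both carbon termini in a tight four-centred arrangement. It reasoned that the three-carbon framework should offer the hydrogen no good bonding combination. The forecaster held that such shifts should carry very high barriers whatever the substituents. In the forecaster's view the amino and hydroxyl groups would change this only a little.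

B: And the look of the transition state?

A: The forecaster pictured the hydrogen about equally shared between the two carbons, and it guessed a central transition state. It expected the breaking bond to be stretched and the forming bond to be a little longer than that.

B: Now the calculation. Geometry before energy, please.

A: The calculation gives C6-H7 at 1.50 Å and C7-H7 at 1.43 Å at the transition state.

B: What do bond orders mean in this account?

A: Here bond orders are Wiberg bond orders in the IAO basis and charges are IAO charges, at B3LYP-D3(BJ)/def2-SVP on the data set's geometries. For the hydrogen the calculation gives a bond order of 0.40 for C6-H7 at the transition state and a bond order of 0.43 for C7-H7. On how far each has come: C6-H7 has made 43% of its change in bond order, and C7-H7 has made 54% of its change in bond order.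

B: And the two as a pair?

A: By the calculation, on average the two forming and breaking bonds stand at 49% of their change in bond order. The carbon skeleton shows a bond order of 1.49 for C9-C7 and a bond order of 1.10 for C6-C9.

B: Which convention do the energies use?

A: For what comes next, energies are given in electronic energy at B3LYP-D3/TZVP in the gas phase, unless something else is named, and a barrier is counted from the reactant as the data set optimised it on its own. The energies are the RGD1 data set's own, at B3LYP-D3/TZVP; the set assigned the saddle point to this reaction with a trained classifier and reports no path followed from it at a DFT level; bond orders and charges are ours, at B3LYP-D3(BJ)/def2-SVP on the data set's geometries.

B: How high is the climb?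

A: The calculation gives a barrier of 72.2 kcal/mol in electronic energy at B3LYP-D3/TZVP in the gas phase (above the reactant as the data set optimised it on its own).

B: And between the two sides?

A: The calculation gives a reaction energy of 21.9 kcal/mol in electronic energy at B3LYP-D3/TZVP in the gas phase (between the molecules of the two sides, each as the data set optimised it on its own). For the back reaction it gives a reverse barrier of 50.3 kcal/mol in electronic energy at B3LYP-D3/TZVP in the gas phase (above the product as the data set optimised it on its own).

B: Then the verdicts, one at a time. The barrier?

A: On the barrier: the blind forecast of 68.0 kcal/mol for the barrier in electronic energy at B3LYP-D3/TZVP in the gas phase (above the reactant as the data set optimised it on its own) came out 4.2 kcal/mol too low.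

B: The position of the transition state?

A: On that point, the blind forecast that the transition state would be central holds: the transition state is central.

B: The forming bond?

A: For the new bond to carbon, the blind forecast of 1.45 Å for C6-H7 at the transition state came out 0.05 Å too short, which counts as a hit.

B: And the breaking one?

A: For the old bond, the forecast of 1.40 Å for C7-H7 came out 0.03 Å too short, which counts as a hit.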